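Which bonds have to be made and which broken in `C=C[C:8]#[N+:6][O-:5].O=C1C=CC(=O)[CH:9]=[C:3]1Br>>C=C[C:8]1=[N:6][O:5][C@@H:9]2C(=O)C=CC(=O)[C@:3]12Br`, and what of C8-C3 and O5-C9?

The step drawn here, read from left to right, is a 1,3-dipolar cycloaddition of a nitrile oxide to an alkene.

What are the two molecules on the left? `C=C[C:8]#[N+:6][O-:5]` is the nitrile oxide: C8 carries a vinyl group and is triple-bonded to N6, which has a formal positive charge, and O5, bonded to N6, has a formal negative charge. `O=C1C=CC(=O)[C:3](Br)=[CH:9]1` is a quinone, a six-membered ring with two carbonyl groups; C3 bears the bromine, and C9, joined to C3 by a double bond, bears a hydrogen.

What stands on the right? One neutral molecule, `C=C[C:8]1=[N:6][O:5][C@@H:9]2C(=O)C=CC(=O)[C@:3]12Br`, in which a new ring of five atoms, made up of C8, N6, O5, C9 and C3, shares the C3-C9 edge with the six-membered ring.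

Which bonds are new? C8-C3 forms between the nitrile oxide carbon and the bromine-bearing ring carbon. O5-C9 forms between the oxygen and the hydrogen-bearing ring carbon.

Which bonds are gone? No bond breaks outright as drawn. C8-N6 is drawn triple on the left and double on the right, and C3-C9 drops to a single bond. The formal charges on N6 and O5 are gone.

What sits at the ring fusion? The bromine stands on C3 and the hydrogen on C9, and the product is drawn with a defined configuration at both atoms.

The level is B3LYP-D3(BJ)/def2-SVP in the gas phase, for geometries and harmonic frequencies too; each reaction energy is the difference between the separate, relaxed molecules of the two sides: what the product side has, less what the reactant side has; throughout this class two molecules become one; 298.15 K, every species an ideal gas at 1 atm.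

This step's reaction energy: -32.4 kcal/mol in electronic energy, -15.6 kcal/mol in free energy; the correction is +16.8 kcal/mol.

The entropy term alone comes to +14.5 kcal/mol: the product is one molecule where two moved and turned freely, and that motion is now vibration; zero-point energy and thermal enthalpy make up the other +2.3 kcal/mol of the correction.

Taking every class together, over 22,021 computed steps in which two molecules become one, none larger than 28 non-hydrogen atoms, the median correction is +18.1 kcal/mol, four in five from +16.1 kcal/mol to +19.7 kcal/mol; where no class is known, add 18.1 kcal/mol to the electronic reaction energy and keep a margin of 2.0 kcal/mol. That margin comes from the classes counted, most of them cycloadditions, and does not hold for every class: many steps that join two molecules add only about 15 kcal/mol.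

In this class by itself 1,539 steps are counted: a median correction of +17.3 kcal/mol, with four in five from +15.4 kcal/mol to +18.5 kcal/mol; this step's own correction lies inside that range.

To estimate the reaction energy in free energy of a further step of this class, add 17.3 kcal/mol to its electronic reaction energy and allow 1.9 kcal/mol, that range's farthest reach from its median; what the margin covers is the correction's spread, not the error of a reaction energy.

This step by the coarser rule: -14.3 kcal/mol, against -15.6 kcal/mol from the calculation, a gap of 1.3 kcal/mol, inside that rule's margin of 2.0 kcal/mol.

By the class's median, -32.4 kcal/mol plus 17.3 kcal/mol, the estimate for this step is -15.1 kcal/mol: a gap of 0.5 kcal/mol to the computed -15.6 kcal/mol, inside the class's margin of 1.9 kcal/mol; here the class's rule comes nearer.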